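`CC[C:5](C)=[N+:3]=[N-:2].C1[CH:4]=[CH:1]1`

As drawn, carbon C5 of the diazo compound carries a methyl group and an ethyl group: `CC[C:5](C)=[N+:3]=[N-:2].C1[CH:4]=[CH:1]1>>CC[C@:5]1(C)[N:3]=[N:2][C@H:1]2C[C@@H:4]12`. C5 is joined to the central nitrogen N3, which is joined to the terminal nitrogen N2, with the positive charge drawn on N3 and the negative charge on N2. The partner is cyclopropene, a three-membered carbon ring whose double bond joins C1 and C4. Each of these two carbons bears one hydrogen, and the ring's methylene group sits next to both of them. Two bonds form in this step: C5 joins C4 in one new bond, and N2 joins C1 in the other. The C5-N3 bond drops to a single bond, and the C4-C1 bond drops to a single bond. New in the product is a five-membered ring of C5, N3, N2, C1 and C4, with a neutral nitrogen-nitrogen double bond in it. C5 now bears the methyl group, the ethyl group, N3 and C4.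

The numbers of 39 reactions of our own computing, each, as drawn, a 1,3-dipolar cycloaddition of a diazo compound to an alkene, stand together on a card (a summary in numbers, counted over reactions of one class) of this reaction's class; all of them pair a diazo compound with an (E)-1,2-disubstituted alkene, a (Z)-1,2-disubstituted or trisubstituted alkene, a cyclopropene, or a doubly activated cyclic alkene; their size: 9 to 12 non-hydrogen atoms in all. Energies are electronic energies at ωB97M-V/def2-TZVP//B3LYP-D3(BJ)/def2-SVP in the gas phase; a barrier counts from the separated molecules. The card's median barrier is 10.6 kcal/mol, and eight of ten of its barriers lie between 6.7 kcal/mol and 15.2 kcal/mol. On its own members, one left out at a time, the card's estimate errs by 2.9 kcal/mol on the mean and stays within two kcal/mol for 38% of them. Made without this reaction, the estimate is 10.9 kcal/mol. 5.8 kcal/mol is the barrier from this reaction's own calculation. Among the card's barriers this one lies under the lower end of the span that holds eight of ten. The estimate stands 5.1 kcal/mol too high, which is larger than the 2.9 kcal/mol that the card errs by on the mean. At the saddle point, C5-C4: between 2.13 Å and 2.32 Å in eight of ten of the card's reactions, 2.21 Å by the card's estimate, 2.31 Å in the calculation; N2-C1: between 2.16 Å and 2.43 Å in eight of ten of the card's reactions, 2.30 Å by the card's estimate, 2.43 Å in the calculation.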